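A: Take the bonds of `O=[C:5]1[CH2:1][C@:3](c2ccccc2)(c2ccccc2F)[O:7]1>>O=[C:5]=[O:7].Fc1ccccc1[C:3](c1ccccc1)=[CH2:1]`. C1-C5 and C3-O7 break; C1-C3 rises to a double bond, and O7-C5 rises to a double bond.

B: What makes up the ring that opens?

A: Four atoms: C1, the methylene carbon; C3, which carries a phenyl ring and a fluorine-bearing phenyl ring; O7; and C5, the carbonyl carbon.

B: And where do they end up?

A: C5 leaves with both its oxygens as `O=C=O`, and C1 and C3 remain as the double bond of `[CH2:1]=[C:3](c1ccccc1)c1ccccc1F`, with both aryl rings still on C3.

A: The step drawn here, read from left to right, is a loss of carbon dioxide from a beta-lactone ([2+2] cycloreversion to an alkene).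

B: Where was the saddle point located?

A: It and the minima on both sides were optimised at B3LYP-D3(BJ)/def2-SVP, and every other level is a single point on those geometries. The level is B3LYP-D3(BJ)/def2-SVP in the gas phase and the energies are given in electronic energy, unless something else is named; a barrier is counted from the reactant at its lowest located minimum.

B: Then three questions. How high is the barrier at that level? What does each other level do to it? And what does the reaction energy come to at each?

A: Take the differences ahead of the barriers. The dispersion term belongs to the geometry's own level. At B3LYP-D3(BJ)/def2-SVP, in electronic energy, the D3(BJ) dispersion term lowers the barrier, counted from the reactant at its lowest located minimum, by 1.4 kcal/mol.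

B: What does PBE0-D3(BJ)/def2-TZVP do?

A: Going from B3LYP-D3(BJ)/def2-SVP to PBE0-D3(BJ)/def2-TZVP//B3LYP-D3(BJ)/def2-SVP, in electronic energy in the gas phase, raises the barrier, counted from the reactant at its lowest located minimum, by 1.7 kcal/mol.

B: And ωB97M-V/def2-TZVP, on the same basis set?

A: Going from B3LYP-D3(BJ)/def2-SVP to ωB97M-V/def2-TZVP//B3LYP-D3(BJ)/def2-SVP, in electronic energy in the gas phase, raises the barrier, counted from the reactant at its lowest located minimum, by 7.1 kcal/mol.

B: Then ωB97X-D/6-311+G(d,p), on another basis set?

A: Going from B3LYP-D3(BJ)/def2-SVP to ωB97X-D/6-311+G(d,p)//B3LYP-D3(BJ)/def2-SVP, in electronic energy in the gas phase, raises the barrier, counted from the reactant at its lowest located minimum, by 4.6 kcal/mol.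

B: Now the barriers themselves, in the same sequence, from the geometry's own level onward.

A: The step starts from a 29.7 kcal/mol barrier in electronic energy above the reactant at its lowest located minimum at B3LYP-D3(BJ)/def2-SVP in the gas phase. The calculation then has a 31.1 kcal/mol barrier in electronic energy above the reactant at its lowest located minimum at B3LYP/def2-SVP//B3LYP-D3(BJ)/def2-SVP in the gas phase. Next comes a 31.4 kcal/mol barrier in electronic energy above the reactant at its lowest located minimum at PBE0-D3(BJ)/def2-TZVP//B3LYP-D3(BJ)/def2-SVP in the gas phase. After that the saddle point stands at a 36.8 kcal/mol barrier in electronic energy above the reactant at its lowest located minimum at ωB97M-V/def2-TZVP//B3LYP-D3(BJ)/def2-SVP in the gas phase. The sequence closes with a 34.3 kcal/mol barrier in electronic energy above the reactant at its lowest located minimum at ωB97X-D/6-311+G(d,p)//B3LYP-D3(BJ)/def2-SVP in the gas phase.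

B: And the two sides of the step, each molecule relaxed on its own?

A: At the geometry's own level the step has a reaction energy in electronic energy between the separate, relaxed molecules of the two sides at B3LYP-D3(BJ)/def2-SVP in the gas phase that comes to -9.8 kcal/mol. The same comparison yields a reaction energy in electronic energy between the separate, relaxed molecules of the two sides at B3LYP/def2-SVP//B3LYP-D3(BJ)/def2-SVP in the gas phase that comes to -14.1 kcal/mol. Next comes a reaction energy in electronic energy between the separate, relaxed molecules of the two sides at PBE0-D3(BJ)/def2-TZVP//B3LYP-D3(BJ)/def2-SVP in the gas phase that comes to -8.5 kcal/mol. The calculation then has a reaction energy in electronic energy between the separate, relaxed molecules of the two sides at ωB97M-V/def2-TZVP//B3LYP-D3(BJ)/def2-SVP in the gas phase that comes to -9.2 kcal/mol. The sequence closes with a reaction energy in electronic energy between the separate, relaxed molecules of the two sides at ωB97X-D/6-311+G(d,p)//B3LYP-D3(BJ)/def2-SVP in the gas phase that comes to -10.5 kcal/mol.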